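What the forecaster had in this case was the drawing of the reaction, the bonds that change and the level and medium of the work. It had no number of the calculation, neither an energy nor a distance, and so its forecast came blind.

The reaction as drawn is `COC(=O)C[N+:4](=[CH2:8])[O-:9].CNC(=O)[CH:2]=[CH2:7]>>CNC(=O)[C@@H:2]1[O:9][N:4](CC(=O)OC)[CH2:8][CH2:7]1`. As drawn, from left to right, this step is a 1,3-dipolar cycloaddition of a nitrone to an alkene. Partner A is `[CH2:8]=[N+:4]([O-:9])CC(=O)OC`, which bears N4, C8 and O9, and partner B is `[CH2:7]=[CH:2]C(=O)NC`, which bears C2 and C7.

The drawing alone settles a good deal. C8 is the methylene end of partner A, N4 bears the methylene that carries the methyl ester, and O9 has the formal negative charge. C2 carries the methylcarbamoyl group, and C7 is the terminal methylene of partner B. C8-C7 and O9-C2 are the new bonds, C8-N4 drops to a single bond and C7-C2 drops to a single bond. The product holds a five-membered ring of O9, N4, C8, C7 and C2.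

From there the forecaster went on to what the drawing cannot settle. The forecaster reasoned that C8 would be an open end of partner A and that O9 would be its more electron-rich end, but it mistook C8 for the nucleophilic end, which in a nitrone is the oxygen. It reasoned that the carbonyl group next to C2 would polarise partner B and give C7 the larger orbital coefficient. The forecaster expected the shorter partial bond at the transition state in C8-C7, because it thought the coefficients of the two unsubstituted carbons would match best. The forecaster reasoned that the entropic cost of bringing two molecules together would add to the purely electronic barrier. It judged that the transition state would be central along the coordinate.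

The transition state in question is the endo one, with the amide carbonyl group s-cis to the reacting double bond beside it and with the reacting atoms in a ring of five. The height of that point comes before its geometry in this discussion. Unless the sentence names something else, read every energy as free energy (low modes after Grimme, 1 atm) at ωB97M-V/def2-TZVP on geometries from B3LYP-D3(BJ)/def2-SVP in the gas phase and every barrier as measured from the separated molecules.

For the climb from the two partners, the calculation gives a 20.5 kcal/mol barrier at ωB97M-V/def2-TZVP//B3LYP-D3(BJ)/def2-SVP in the gas phase, in free energy (low modes after Grimme, 1 atm), above the separated molecules. The blind forecast of 25.5 kcal/mol for the barrier in free energy (low modes after Grimme, 1 atm) above the separated molecules at ωB97M-V/def2-TZVP//B3LYP-D3(BJ)/def2-SVP in the gas phase was 5.0 kcal/mol too high. Across the whole step the balance is a reaction energy of -22.7 kcal/mol at ωB97M-V/def2-TZVP//B3LYP-D3(BJ)/def2-SVP in the gas phase, in free energy (low modes after Grimme, 1 atm), between the separate, relaxed molecules of the two sides.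

The geometry comes next, one forming bond at a time. Two points mark the carbon-carbon bond: C8-C7 at 1.54 Å at the product end of the path and C8-C7 at 2.04 Å at the transition state. The forecast of 2.12 Å for C8-C7 was 0.08 Å too long, which counts as a hit. The carbon-oxygen bond has its own pair of points: O9-C2 at 1.45 Å at the product end of the path and O9-C2 at 2.25 Å at the transition state. The forecast of 2.32 Å for O9-C2 was 0.07 Å too long, which counts as a hit.

Distances leave open how far each bond has come along the path, and that is the remaining question. The bond orders are of Wiberg's kind, in the IAO basis and the charges are IAO charges, at B3LYP-D3(BJ)/def2-SVP. Among the bonds already present in the reactants, the computed structure has a bond order of 1.32 for C8-N4 at the transition state, a bond order of 1.47 for C7-C2 and a bond order of 1.26 for N4-O9. The forming bonds carry a bond order of 0.48 for C8-C7 and a bond order of 0.28 for O9-C2. On charge, partner A has given up 0.05 e of charge at the transition state, and partner B has taken up 0.05 e of charge at the transition state. Along the path the bonds change in one stage. C8-C7 has made 47% of its change in bond order at the transition state, and O9-C2 has made 29% of its change in bond order. On average the two forming bonds stand at 38% of their change in bond order. The blind forecast that the transition state would be central does not hold: the transition state is early.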